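How high is the barrier for `COC(OC)[C:8]#[N+:9][CH-:3][C:7](C)=[CH2:4]>>COC(OC)[C:8]1=[N:9][CH:3]=[C:7](C)[CH2:4]1`, and how far does that number differ from one level of theory to another?

Let's start with the bonds. One bond has to be made, C8-C4, and the drawing has no bond that breaks. C8 is the carbon at the end of the triple bond to N9, and it bears a carbon with two methoxy groups. C4 is the methylene end of the alkene, and C7 bears a methyl group. As the ring closes, C3-C7 rises to a double bond, C7-C4 drops to a single bond and C8-N9 drops to a double bond. The positive charge on N9 and the negative charge on C3 are gone in the drawn product, which holds a five-membered ring of C8, N9, C3, C7 and C4.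

The step drawn here, read from left to right, is a 1,5-electrocyclisation of a C-vinyl nitrile ylide.

Two questions are open now. How high does the saddle point stand above the reactant, and how far apart do the numbers lie from level to level? The saddle point and the minima on both sides were optimised at B3LYP-D3(BJ)/def2-SVP, and every other level here is a single point on those structures. The level is B3LYP-D3(BJ)/def2-SVP in the gas phase, the energies are given in electronic energy and a barrier is counted from the reactant at its lowest located minimum, unless something else is named.

Now the barrier itself, level by level. Keeping the structures of the saddle point and of the minima on both sides as B3LYP-D3(BJ)/def2-SVP gave them, the barrier in electronic energy above the reactant at its lowest located minimum in the gas phase is 12.0 kcal/mol at B3LYP-D3(BJ)/def2-SVP, 12.4 kcal/mol at B3LYP/6-31G(d), 13.6 kcal/mol at B3LYP/def2-SVP, 11.7 kcal/mol at B3LYP-D3(BJ)/def2-TZVP, 13.0 kcal/mol at M06-2X/def2-TZVP and 10.5 kcal/mol at ωB97M-V/def2-TZVP.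

What about the energy between the two ends of the step? The geometry's own level yields a reaction energy of -43.3 kcal/mol in electronic energy between the reactant and the product, each at its lowest located minimum at B3LYP-D3(BJ)/def2-SVP in the gas phase. Then comes a reaction energy of -44.5 kcal/mol in electronic energy between the reactant and the product, each at its lowest located minimum at B3LYP/6-31G(d)//B3LYP-D3(BJ)/def2-SVP in the gas phase. Next stands a reaction energy of -42.6 kcal/mol in electronic energy between the reactant and the product, each at its lowest located minimum at B3LYP/def2-SVP//B3LYP-D3(BJ)/def2-SVP in the gas phase. The calculation continues with a reaction energy of -42.1 kcal/mol in electronic energy between the reactant and the product, each at its lowest located minimum at B3LYP-D3(BJ)/def2-TZVP//B3LYP-D3(BJ)/def2-SVP in the gas phase. After that comes a reaction energy of -47.4 kcal/mol in electronic energy between the reactant and the product, each at its lowest located minimum at M06-2X/def2-TZVP//B3LYP-D3(BJ)/def2-SVP in the gas phase. The list closes with a reaction energy of -50.9 kcal/mol in electronic energy between the reactant and the product, each at its lowest located minimum at ωB97M-V/def2-TZVP//B3LYP-D3(BJ)/def2-SVP in the gas phase.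

How far does each barrier lie from the value at the geometry's own level? Take the levels in the same order as before. For the first of them, set against B3LYP-D3(BJ)/def2-SVP, B3LYP/6-31G(d)//B3LYP-D3(BJ)/def2-SVP moves the barrier, counted from the reactant at its lowest located minimum, by 0.4 kcal/mol: the two values count as about the same; both barriers are in electronic energy in the gas phase. Taking the next one, set against B3LYP-D3(BJ)/def2-SVP, B3LYP/def2-SVP//B3LYP-D3(BJ)/def2-SVP raises the barrier, counted from the reactant at its lowest located minimum, by 1.6 kcal/mol; both barriers are in electronic energy in the gas phase. Then the third: set against B3LYP-D3(BJ)/def2-SVP, B3LYP-D3(BJ)/def2-TZVP//B3LYP-D3(BJ)/def2-SVP moves the barrier, counted from the reactant at its lowest located minimum, by 0.3 kcal/mol: the two values count as about the same; both barriers are in electronic energy in the gas phase. Finally, set against B3LYP-D3(BJ)/def2-SVP, ωB97M-V/def2-TZVP//B3LYP-D3(BJ)/def2-SVP lowers the barrier, counted from the reactant at its lowest located minimum, by 1.5 kcal/mol; both barriers are in electronic energy in the gas phase.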